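`C[C@H:2]([C:9](C(F)(F)F)=[O:7])[Si:8](C)(C)C`

Look at the two bonds Si8-O7 and Si8-C2 in `C[C@H:2]([C:9](C(F)(F)F)=[O:7])[Si:8](C)(C)C>>C/[CH:2]=[C:9](\C(F)(F)F)[O:7][Si:8](C)(C)C`: which one has to be made, and which one has to be broken? The step drawn here, read from left to right, is a 1,3-shift of a silyl group from carbon to oxygen. On the left you have a ketone: C9 is the carbonyl carbon, double-bonded to O7, and it also carries a trifluoromethyl group and C2. What sits on C2? You find a methyl group, one hydrogen and the trimethylsilyl group, whose silicon is Si8, and the drawing marks C2 as a stereocentre. On the right you have an isomer of that ketone, a silyl enol ether. Which bonds are new there, and which are gone? Si8-O7 forms, and O7 now links C9 to silicon, while Si8-C2 breaks. You can read two further changes off the drawing: C2-C9 rises to a double bond, and C9-O7 drops to a single bond. What do you see at C2 now? It is an alkene carbon bearing its methyl group and its hydrogen, with no stereocentre mark. C9, the other alkene carbon, bears the trifluoromethyl group and O7. The double bond is drawn with the methyl group on C2 trans to O7.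

The geometries come from B3LYP-D3(BJ)/def2-SVP and stay the same at both levels; reaction energies are differences between the reactant and the product, each at its lowest located minimum; all energies are electronic energies in the gas phase. This step's reaction energy reads -11.6 kcal/mol at B3LYP-D3(BJ)/def2-SVP and -13.3 kcal/mol at B3LYP-D3(BJ)/def2-TZVP; the shift is -1.7 kcal/mol. Among the 203 steps counted for this class, the shift has a median of -2.5 kcal/mol, eight of ten from -3.3 kcal/mol to -1.8 kcal/mol; this step is among those counted and lies over that span. With a further step of this class in hand, the estimate of the reaction energy at B3LYP-D3(BJ)/def2-TZVP is the value at B3LYP-D3(BJ)/def2-SVP less 2.5 kcal/mol, give or take 0.8 kcal/mol (how far that span reaches from its median); what the margin covers is the shift's spread among the counted steps, not the error of either level. Worked on this step, -11.6 kcal/mol less 2.5 kcal/mol makes -14.1 kcal/mol; the value computed at B3LYP-D3(BJ)/def2-TZVP is -13.3 kcal/mol, a gap of 0.8 kcal/mol, inside the margin; since the margin is the span's longer side, a step beyond the end nearer the median can still lie inside it.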